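The reacting atoms of `c1cncc(/[CH:2]=[CH:8]/[CH:5]=[CH:4]\[CH:6]=[CH2:1])c1>>c1cncc([C@@H:2]2[CH2:1][CH:6]=[CH:4][CH:5]=[CH:8]2)c1` carry one substituent between them: a pyridine ring on C2, bound through the ring carbon that lies two bonds from the ring nitrogen. C1 is a methylene end with two hydrogens, and C6, C4, C5 and C8 each bear one hydrogen, as does C2 beside its pyridine ring. The neighbour of the substituted atom, C8, thus carries hydrogen as its sole group outside the chain. Read along the reactant from the substituted end, the open chain runs through six carbons: C2 is doubly bonded to C8, C8 singly to C5, C5 doubly to C4, C4 singly to C6, and C6 doubly to C1. The reactant is therefore a triene with a pyridine ring at one end and a bare methylene at the other. As drawn, the pyridine ring and C5 stand on opposite sides of C8-C2, while C8 and C6 stand on the same side of C4-C5.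

As drawn, from left to right, this step is a 6 pi electrocyclic ring closure.

The two ends of the chain, C1 and C2, become joined: C1-C2 forms, and it is the one new bond of the step. C1-C6, C4-C5 and C8-C2 each drop to a single bond. C6-C4 and C5-C8 each rise to a double bond. The pattern of double and single bonds along the chain is thus exchanged, and no bond breaks. The product is a cyclohexadiene: a six-membered carbon ring with two double bonds joined by a single bond, and with a pyridine ring as its one substituent. Going round that ring gives C2, C1, C6, C4, C5, C8 and back to C2. C1 remains a methylene, now bonded to C2 and C6. C2 is now a saturated carbon bearing hydrogen, the pyridine ring, C1 and C8, and it is drawn as a stereocentre of one configuration. The pyridine ring keeps its own bonds as drawn.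

At B3LYP-D3(BJ)/def2-SVP in the gas phase: electronic energies, counted from the minimum at the reactant end of the path; a bond's progress is the share made of its change in Wiberg bond order between the path's two ends. 18.9 kcal/mol is the barrier, -19.3 kcal/mol the reaction energy. The saddle point has C1-C2 at 2.28 Å (bond order 0.40). There the forming bond has come 39% of its way; in its class, 174 steps computed alike, the median is 40% and eight of ten lie between 37% and 41%: this step lies inside that span. Of these steps the half with a reaction energy of -22.7 kcal/mol or under has its saddle points at a median of 41%, the other half at 39%: 2 points apart, the more downhill half the further along, but step by step the tie is weak (a correlation of -0.45 between reaction energy and progress; short of -0.50): in this class the two halves do not part clearly; this step is of the less downhill half. Beside two other classes computed alike, from the most downhill on, each with its median reaction energy and the median of how far the bonds have come at its saddle points: 123 steps of the kind a 1,3-dipolar cycloaddition of an azomethine ylide to an alkyne: -67.2 kcal/mol, 21%; this step's own class, 174 steps: -22.7 kcal/mol, 40%; 333 steps of the kind a cheletropic loss of carbon monoxide from a cyclic ketone to a diene: +28.4 kcal/mol, 58%. Eight of ten or more of the steps of this step's class keep within 3 points of its median; allow for as much on a next step of the class.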